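How high is the climb when the two ends of this open cation join to make a ring?

The step as drawn is `F/[CH:1]=[CH:8]/[CH+]/[CH:7]=[CH:2]/c1ccccc1>>F[C@H:1]1[CH+:8]C=[CH:7][C@@H:2]1c1ccccc1`.

The step drawn here, read from left to right, is a 4 pi electrocyclic ring closure of a pentadienyl cation.

Which bonds have to change? C1 carries the fluorine and C2 carries the phenyl group. The new bond C1-C2 forms between these two carbons. C1-C8 drops to a single bond, C7-C2 drops to a single bond, and the bond from the central carbon of the chain to C7 rises to a double bond. The positive charge is drawn on the central carbon of the chain in the reactant and on C8 in the product. The product is a five-membered ring.

That leaves open how far each of these bonds has moved at the saddle point, and what happens to the charge on the two carbons that meet. The bond orders are of Wiberg's kind, in the IAO basis and the charges are IAO charges, at B3LYP-D3(BJ)/def2-SVP.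

How far apart are the two ends at the saddle point? The optimised structure shows C1-C2 measuring 1.95 Å at the transition state, set against C1-C2 measuring 1.59 Å at the product end of the path.

How much of the new bond exists there? The calculation has C1-C2 with a bond order of 0.50 at the transition state. C1-C2 has covered 54% of the way to its product bond order.

And the two bonds drawn double in the reactant? Here the saddle point has C1-C8 with a bond order of 1.26 at the transition state and C7-C2 with a bond order of 1.21.

Where on the path does this point lie? This is a central transition state, and along the path the bonds change in one stage.

What happens to the charge on the fluorine-bearing carbon? It goes from 0.26 e on C1 at the reactant end of the path to 0.22 e on C1 at the transition state. The carbon with the phenyl group goes from 0.00 e on C2 at the reactant end of the path to -0.07 e on C2 at the transition state.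

Now the climb itself. Energies are given in electronic energy at ωB97M-V/def2-TZVP//B3LYP-D3(BJ)/def2-SVP in the gas phase, unless something else is named, and a barrier is counted from the reactant at its lowest located minimum. For this ring closure the calculation arrives at a barrier of 17.9 kcal/mol in electronic energy above the reactant at its lowest located minimum at ωB97M-V/def2-TZVP//B3LYP-D3(BJ)/def2-SVP in the gas phase.

Where does the step end? The closed ring comes with a 10.7 kcal/mol reaction energy in electronic energy between the separate, relaxed molecules of the two sides at ωB97M-V/def2-TZVP//B3LYP-D3(BJ)/def2-SVP in the gas phase.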